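`C[N:7]=[N+:3]=[N-:8].CC[C:4](C)=[CH2:5]>>CC[C@:4]1(C)[N:8]=[N:3][N:7](C)[CH2:5]1`

`C=C[N:7]=[N+:3]=[N-:8].CC[C:4](C)=[CH2:5]>>C=C[N:7]1[N:3]=[N:8][C@:4](C)(CC)[CH2:5]1`

Taken from left to right as drawn, the one reaction is a 1,3-dipolar cycloaddition of an azide to an alkene and so is the other.

One group separates the two structures: the methyl member has a methyl group on N7, and the vinyl member has a vinyl group on N7. On the left-hand side of the methyl member stand two molecules, the azide `C[N:7]=[N+:3]=[N-:8]` and the alkene `[CH2:5]=[C:4](C)CC`. The left-hand side of the vinyl member holds the azide `C=C[N:7]=[N+:3]=[N-:8]` and that same alkene. Each azide is a chain of three nitrogens, N7, N3 and N8, with a positive formal charge on N3 and a negative one on N8. In the alkene, C5 is the methylene end of the double bond and C4 is the carbon at its other end. On the right-hand side of each member stands one molecule, `CC[C@@:4]1(C)[CH2:5][N:7](C)[N:3]=[N:8]1` for the methyl member and `C=C[N:7]1[CH2:5][C@@:4](C)(CC)[N:8]=[N:3]1` for the vinyl member. Each has a five-membered ring that runs N7, N3, N8, C4, C5 and closes back on N7, and neither carries formal charges. In both members two bonds form: N7-C5 and N8-C4. Gone are the double bonds C4-C5 and N7-N3: each drops to a single bond. The changed group sits directly on N7, an atom whose bonds change: on the left-hand side on the end nitrogen of the azide, on the right-hand side on the ring nitrogen bonded to N3 and C5.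

Either member's reaction energy is a difference between the separate, relaxed molecules of the two sides: right-hand side less left-hand side; neither the kind of energy nor the medium changes: each number is an electronic reaction energy in the gas phase; the structures of reactants and products were optimised once, at B3LYP-D3(BJ)/def2-SVP, and both levels use them; which member has the lower, that is the more negative, reaction energy is said only for differences above 1.0 kcal/mol.

At B3LYP-D3(BJ)/def2-SVP the reaction energy of the methyl member is -29.7 kcal/mol and that of the vinyl member -32.3 kcal/mol, so that the vinyl member lies 2.6 kcal/mol lower.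

At B3LYP-D3(BJ)/def2-TZVP, -22.9 kcal/mol is computed as the reaction energy of the methyl member, -26.0 kcal/mol as that of the vinyl member: the vinyl member is lower in reaction energy by 3.1 kcal/mol.

Run the vinyl member's reaction forwards and the methyl member's backwards, on paper: the energy of that exchange is the vinyl member's reaction energy less the methyl member's.

The methyl member's reaction energy shifts by +6.8 kcal/mol between B3LYP-D3(BJ)/def2-SVP and B3LYP-D3(BJ)/def2-TZVP; the vinyl member's shifts by +6.3 kcal/mol; the difference was -2.6 kcal/mol and becomes -3.1 kcal/mol: a change of 0.5 kcal/mol.

For this class the count runs over 490 pairs, which draw on 505 reactions: by size, reaction energies shift by 6.8 kcal/mol in the median and differences change by 0.4 kcal/mol; eight in ten differences change by no more than 0.9 kcal/mol; ranking is possible at B3LYP-D3(BJ)/def2-SVP for 350 pairs: at B3LYP-D3(BJ)/def2-TZVP the ranking comes out the same in 299, opposite in 1, too close to call in 50; that count includes this pair.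

Looking ahead to the next pair of this class, the difference at B3LYP-D3(BJ)/def2-TZVP can be put equal to the one at B3LYP-D3(BJ)/def2-SVP, a rule that is off by 0.9 kcal/mol or less eight times out of ten; the ranking is kept in 299 of 350 ranked pairs; one reaction energy alone shifts by 6.8 kcal/mol in the median, at least double the 0.4 kcal/mol of a difference; the accuracy of either level is not what these counts test.

This pair: a change of 0.5 kcal/mol in the difference, within the 0.9 kcal/mol that covers eight pairs in ten; and the vinyl member keeps the lower reaction energy from B3LYP-D3(BJ)/def2-SVP to B3LYP-D3(BJ)/def2-TZVP.

How often such an estimate holds was counted on some computed cases of the class; for further cases it may hold less often.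

B3LYP-D3(BJ)/def2-TZVP puts the reaction energies too high: on the same geometries ωB97M-V/def2-TZVP gives -32.8 kcal/mol for the methyl member and -35.0 kcal/mol for the vinyl member.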